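In `c1c[cH:2][n:8][n:9][cH:3]1.Cl[C:7]#[CH:5]>>Cl[c:7]1[cH:2]cc[cH:3][cH:5]1.[N:9]#[N:8]`, each reacting ring carbon of the six-membered pyridazine ring bears one hydrogen and has a ring nitrogen next to it: C2 is bonded to N8, C3 to N9, and N8 to N9. The partner is chloroacetylene, whose triple bond joins C7, bearing chlorine, to C5, bearing hydrogen. The step drawn here, read from left to right, is a Diels-Alder reaction of a triazine or pyridazine with an alkyne in which dinitrogen leaves in the same kinetic step. From the saddle point the path followed at this level leads down to the aromatic ring and dinitrogen and passes the bicyclic adduct's geometry without stopping at a minimum. Two bonds form, C3-C5 and C2-C7, and two break, C3-N9 and N8-C2. N8 and N9 leave as dinitrogen, `N#N`, now joined by a triple bond. The new ring of chlorobenzene, `Cl[c:7]1[cH:2]cc[cH:3][cH:5]1`, is a six-membered carbon ring in which C5-C7 is a ring bond, C7 bears the chlorine, and C2, C3 and C5 each bear one hydrogen. Counted from the separated molecules: electronic energies, gas phase, geometries from B3LYP-D3(BJ)/def2-SVP throughout. The barrier of this step: 31.0 kcal/mol at M06-2X/def2-TZVP; 30.4 kcal/mol at ωB97M-V/def2-TZVP; the move, -0.6 kcal/mol. In its class 296 steps are computed alike, median move -0.5 kcal/mol; between -1.0 kcal/mol and -0.1 kcal/mol fall eight of ten moves: this step lies inside that span. The class's median move, -0.5 kcal/mol, is slight, and the allowance is what counts; the class's median added to the barrier at M06-2X/def2-TZVP estimates the barrier at ωB97M-V/def2-TZVP for a next step computed alike, 0.5 kcal/mol being the allowance: of the steps counted, eight of ten or more bear that out. With no median added, this step's two barriers, 31.0 kcal/mol and 30.4 kcal/mol, are 0.6 kcal/mol apart; the sum with the median, 30.5 kcal/mol, is 0.1 kcal/mol off, within the allowance. This step is one of the 296 steps counted.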